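Start at the reactant end of the path, before any bond has started to change, with the reaction as drawn: `C[C:5]1=[C:8](c2ccc(Br)cc2)[CH2:3][S:7](=O)(=O)[CH2:2]1>>C[C:5]([C:8](c1ccc(Br)cc1)=[CH2:3])=[CH2:2].O=[S:7]=O`. The step drawn here, read from left to right, is a cheletropic loss of sulfur dioxide from a 3-sulfolene to a diene.

The reactant is one neutral molecule built on a five-membered ring of four carbons and one sulfur. Going round the ring by labels: S7 is bonded to C2 and to C3, C2 is bonded to C5, C3 is bonded to C8, and C5 and C8 are joined by the one carbon-carbon double bond of the ring. S7 carries two oxygens, each drawn with a double bond, and both of them stay on sulfur throughout the step. C2 and C3 are methylene carbons with two hydrogens each, and neither bears any other group.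

The substituents sit on the two alkene carbons. C5 bears a methyl group. C8 bears a phenyl ring with a bromine at its para position. C2 is therefore the methylene next to the methyl-bearing carbon, and C3 is the methylene next to the aryl-bearing carbon. The two sulfur-carbon bonds of the ring are thus flanked by different groups as drawn, one on each side of the ring.

Now the bonds. Two bonds break: C3-S7 and C2-S7. No pair of atoms that starts unbonded ends up bonded. Three bonds change order: C3-C8 rises to a double bond, C5-C2 rises to a double bond, and C8-C5 drops to a single bond. The double bond of the reactant has thus moved outward on both sides, and each methylene carbon swaps its bond to S7 for a double bond to its carbon neighbour.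

Two molecules leave the step. One is sulfur dioxide, `O=[S:7]=O`: S7 goes from four bonded partners to two and ends up bonded to its two oxygens alone. The other is the open-chain diene `[CH2:2]=[C:5](C)[C:8](=[CH2:3])c1ccc(Br)cc1`, with C2 and C3 as its two methylene ends and C5 and C8 as its inner carbons. The methyl group stays on C5 and the bromophenyl group stays on C8. Every carbon, every hydrogen and the bromine end up in the diene. The five-membered ring is gone in the products, and the one ring left is the bromophenyl ring.

Energies are electronic, at B3LYP-D3(BJ)/def2-SVP in the gas phase, counted from the minimum at the reactant end of the path; how far a bond has come means the share made of its change in Wiberg bond order between the path's two ends. 20.4 kcal/mol up to the saddle point, +0.9 kcal/mol from end to end of the path. The saddle point has C3-S7 at 2.17 Å (bond order 0.43) and C2-S7 at 2.44 Å (bond order 0.29). There the two breaking bonds have come 54% of their way on the mean; in its class, 408 steps computed alike, the median is 54% and eight of ten lie between 50% and 58%: this step lies inside that span. Halved at the median of their reaction energies, +1.1 kcal/mol, these steps show a median of 54% at the saddle points of the half with the lower reaction energies and of 55% in the other half: within a point of each other: in this class the two halves do not part; this step is of the half with the lower reaction energies. Over 87 classes computed alike the classes' saddle points lie at a median of 27% in the most downhill third of the classes, by their median reaction energies (-107.9 kcal/mol to -31.5 kcal/mol), of 39% in the middle third and of 51% in the third at the uphill end (-9.5 kcal/mol to +39.7 kcal/mol); this step's class, at +1.1 kcal/mol, stands in the last third; for related steps textbooks know this direction, the more downhill the earlier the saddle point, as the Hammond postulate. In this step's class the bonds have come within 4 points of the class's median in eight of ten or more of the steps: so much to allow for on a next step of the class. A basis as small as def2-SVP describes oxidised sulfur poorly. With the geometries unchanged, a better level, ωB97M-V/def2-TZVP, gives this step a barrier of 35.0 kcal/mol. For steps of this kind ωB97M-V/def2-TZVP puts the reaction energy about 13 kcal/mol higher than B3LYP-D3(BJ)/def2-SVP does, which would make it about +14 kcal/mol for this step. At ωB97M-V/def2-TZVP the median reaction energy for this step's class would be about +14 kcal/mol in place of +1.1 kcal/mol.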